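The bonds to be made and broken are read from the labelled reaction `CC(=O)N(C)c1ccc[n:4][c:2]1[N:7]=[N+:9]=[N-:1]>>CC(=O)N(C)c1ccc[n:4]2[c:2]1[n:7][n:9][n:1]2`. One bond has to be made, N4-N1, which joins the ring nitrogen N4 to the terminal azide nitrogen N1, and as drawn no bond has to be broken. C2-N7, N7-N9 and N9-N1 stay in place and change in order. The drawn product carries a five-membered ring of four nitrogens and one carbon, fused to the six-membered ring. The amide group stands on the ring carbon next to C2, and none of its bonds changes.

As drawn, from left to right, this step is an azide-tetrazole ring closure.

How high is the saddle point that lies between these two structures? What does "the barrier" mean here, when one saddle point can be quoted in several kinds of energy? Which way does each kind of energy move it, and by how much? And where does the step end, counted from its start?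

A first number needs a convention: what follows is electronic energy at ωB97M-V/def2-TZVP on geometries from B3LYP-D3(BJ)/def2-SVP in the gas phase wherever nothing else is named, with each barrier counted from the reactant at its lowest located minimum. In electronic energy the step has a 21.1 kcal/mol barrier in electronic energy above the reactant at its lowest located minimum at ωB97M-V/def2-TZVP//B3LYP-D3(BJ)/def2-SVP in the gas phase.

Zero-point energy is the vibrational energy that a molecule retains even at its lowest vibrational level. With that term included, the step has a 20.9 kcal/mol barrier in electronic energy with zero-point energy above the reactant at its lowest located minimum at ωB97M-V/def2-TZVP//B3LYP-D3(BJ)/def2-SVP in the gas phase. As a shift, going from electronic energy to electronic energy with zero-point energy at B3LYP-D3(BJ)/def2-SVP in the gas phase moves the barrier, counted from the reactant at its lowest located minimum, by 0.2 kcal/mol, which counts as about the same.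

Enthalpy comes next, and here the step has a 20.1 kcal/mol barrier in enthalpy above the reactant at its lowest located minimum at ωB97M-V/def2-TZVP//B3LYP-D3(BJ)/def2-SVP in the gas phase. As a shift, going from electronic energy to enthalpy at B3LYP-D3(BJ)/def2-SVP in the gas phase moves the barrier, counted from the reactant at its lowest located minimum, by 1.0 kcal/mol, which counts as about the same.

Free energy in the harmonic treatment brings a 22.4 kcal/mol barrier in free energy (harmonic, 1 atm) above the reactant at its lowest located minimum at ωB97M-V/def2-TZVP//B3LYP-D3(BJ)/def2-SVP in the gas phase. Expressed as a shift, going from electronic energy to free energy (harmonic, 1 atm) at B3LYP-D3(BJ)/def2-SVP in the gas phase raises the barrier, counted from the reactant at its lowest located minimum, by 1.3 kcal/mol.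

Replacing the harmonic treatment of the low modes, the calculation arrives at a 21.9 kcal/mol barrier in free energy (low modes after Grimme, 1 atm) above the reactant at its lowest located minimum at ωB97M-V/def2-TZVP//B3LYP-D3(BJ)/def2-SVP in the gas phase. Going from electronic energy to free energy (low modes after Grimme, 1 atm) at B3LYP-D3(BJ)/def2-SVP in the gas phase moves the barrier, counted from the reactant at its lowest located minimum, by 0.8 kcal/mol, which counts as about the same.

The last setting is the standard state. With the harmonic treatment it yields a 22.4 kcal/mol barrier in free energy (harmonic, 1 M) above the reactant at its lowest located minimum at ωB97M-V/def2-TZVP//B3LYP-D3(BJ)/def2-SVP in the gas phase. With the low modes after Grimme it yields a 21.9 kcal/mol barrier in free energy (low modes after Grimme, 1 M) above the reactant at its lowest located minimum at ωB97M-V/def2-TZVP//B3LYP-D3(BJ)/def2-SVP in the gas phase.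

What remains is where the step leads. The step has a reaction energy in electronic energy between the minima at the two ends of the path at ωB97M-V/def2-TZVP//B3LYP-D3(BJ)/def2-SVP in the gas phase that comes to -6.0 kcal/mol. The step also shows a reaction energy in electronic energy between the minima at the two ends of the path at B3LYP-D3(BJ)/def2-SVP in the gas phase that comes to -1.1 kcal/mol.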